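Question: how does the step `CC/[CH:1]=[N+:5](/C)[O-:4].CC[C:6](C)=[S:2]>>CC[C@H:1]1[N:5](C)[O:4][C@:6](C)(CC)[S:2]1` run from its two partners to its ring, where does its transition state lie, and how high is its barrier?

The answer begins with the groups on the reacting atoms. In `CC/[CH:1]=[N+:5](/C)[O-:4]`, C1 carries an ethyl group and one hydrogen and is doubly bonded to N5. N5 also carries a methyl group and O4; it bears the positive formal charge, and O4 bears the negative one. In `CC[C:6](C)=[S:2]`, C6 carries an ethyl group and a methyl group and is doubly bonded to S2, which has no other neighbour.

As drawn, from left to right, this step is a 1,3-dipolar cycloaddition of a nitrone to a thiocarbonyl group.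

The product as drawn is `CC[C@H:1]1[N:5](C)[O:4][C@:6](C)(CC)[S:2]1`. It holds a five-membered ring. Read around that ring, the atoms run from C1 through N5, O4, C6 and S2 back to C1. Two bonds form, C1-S2 and O4-C6. C1-N5 drops to a single bond, and S2-C6 drops to a single bond. N5 keeps its methyl group, C1 its ethyl group, and C6 its ethyl and methyl groups. The formal charges on N5 and O4 are gone, and C1 and C6 each carry four different substituents.

What follows is electronic energy at B3LYP-D3(BJ)/def2-SVP in the gas phase, with each barrier counted from the complex of the two partners, wherever nothing else is named. By bond order is meant the Wiberg bond order in the IAO basis.

Take the pairs C1, S2 and O4, C6: once 2% of the stretch of the path in which the bonds change lies behind, the electronic energy at B3LYP-D3(BJ)/def2-SVP in the gas phase has come to 1.8 kcal/mol above the complex of the two partners; C1-S2 measures 2.99 Å (bond order 0.06), O4-C6 measures 2.59 Å (0.08).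

Where does the transition state lie? 49% of the stretch of the path in which the bonds change lies before the transition state.

How far have the two forming bonds come there? The two forming bonds have made 35% of their change in bond order at the transition state, on average: by that measure (under 40% early, over 60% late) it is early; where it lies on the way, in per cent of the stretch, is another measure.

How high is this transition state? The calculation arrives at a barrier of 5.8 kcal/mol at B3LYP-D3(BJ)/def2-SVP in the gas phase, in electronic energy, above the complex of the two partners. Beside it stands a barrier of 7.4 kcal/mol at ωB97M-V/def2-TZVP//B3LYP-D3(BJ)/def2-SVP in the gas phase, in electronic energy, above the complex of the two partners. The optimised transition state is endo, with the ethyl group on C6 pointing to the side of N5. The path runs in one stage.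

Beyond the transition state, look again at the pairs C1, S2 and O4, C6: once 75% of the stretch of the path in which the bonds change lies behind, the electronic energy at B3LYP-D3(BJ)/def2-SVP in the gas phase has come to 0.1 kcal/mol above the complex of the two partners; C1-S2 measures 2.29 Å (bond order 0.61), O4-C6 measures 1.70 Å (0.70).

From the point at 75% of that stretch the energy has 15.4 kcal/mol yet to fall to the minimum at the product end of the path. The step as a whole has a reaction energy of -15.3 kcal/mol at B3LYP-D3(BJ)/def2-SVP in the gas phase, in electronic energy, between the minima at the two ends of the path.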